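Look first at what sits on the reacting atoms in `[CH2:9]=[N+:6]=[N-:3].c1cc(C[C:2]#[CH:7])co1>>c1cc(C[C:2]2=[CH:7][N:3]=[N:6][CH2:9]2)co1`. C2, the inner alkyne carbon, carries a methylene group, and that methylene links it to a furan ring. C7, the outer alkyne carbon, carries one hydrogen. On the other partner, C9 is a bare methylene end bonded to N6, and N6 is bonded to the terminal nitrogen N3.

As drawn, from left to right, this step is a 1,3-dipolar cycloaddition of a diazo compound to an alkyne.

As drawn, C9-C2 forms and N3-C7 forms. C9-N6 drops to a single bond. C2-C7 is a triple bond on the left and a double bond on the right, where it belongs to a new five-membered ring.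

What should such a pair do? The forecaster reasoned that the methylene would insulate the furan from the alkyne. The forecaster judged the substituent to act as a weakly donating alkyl group. The barrier should then stay close to that of the same addition to a simple terminal alkyne, with perhaps a small increase from the alkyl group. The forecaster reasoned that losing an alkyne pi bond and gaining two sigma bonds should make the reaction strongly exothermic.

Now the calculation. Energies are given in electronic energy at ωB97M-V/def2-TZVP//B3LYP-D3(BJ)/def2-SVP in the gas phase and a barrier is counted from the separated molecules, unless something else is named. The climb to the saddle point comes out as a barrier of 16.4 kcal/mol at ωB97M-V/def2-TZVP//B3LYP-D3(BJ)/def2-SVP in the gas phase, in electronic energy, above the separated molecules. The blind forecast of 15.0 kcal/mol for the barrier in electronic energy above the separated molecules at ωB97M-V/def2-TZVP//B3LYP-D3(BJ)/def2-SVP in the gas phase was 1.4 kcal/mol too low, which counts as a hit.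

That figure is the bare electronic energy, and other kinds of energy can be quoted for the same saddle point. Zero-point energy comes first, with a barrier of 18.0 kcal/mol at ωB97M-V/def2-TZVP//B3LYP-D3(BJ)/def2-SVP in the gas phase, in electronic energy with zero-point energy, above the separated molecules.

The enthalpy of activation is the heat content of the transition state minus that of the separated molecules, with thermal motion counted in. For this step the calculation has a barrier of 17.2 kcal/mol at ωB97M-V/def2-TZVP//B3LYP-D3(BJ)/def2-SVP in the gas phase, in enthalpy, above the separated molecules. At B3LYP-D3(BJ)/def2-SVP in the gas phase, enthalpy in place of electronic energy moves the barrier, counted from the separated molecules, by 0.8 kcal/mol: the two values count as about the same.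

Free energy comes next, with a barrier of 29.4 kcal/mol at ωB97M-V/def2-TZVP//B3LYP-D3(BJ)/def2-SVP in the gas phase, in free energy (harmonic, 1 atm), above the separated molecules. At B3LYP-D3(BJ)/def2-SVP in the gas phase, free energy (harmonic, 1 atm) in place of electronic energy raises the barrier, counted from the separated molecules, by 13.0 kcal/mol. A different treatment of the low modes yields a barrier of 29.8 kcal/mol at ωB97M-V/def2-TZVP//B3LYP-D3(BJ)/def2-SVP in the gas phase, in free energy (low modes after Grimme, 1 atm), above the separated molecules. Changing the standard state yields a barrier of 27.5 kcal/mol at ωB97M-V/def2-TZVP//B3LYP-D3(BJ)/def2-SVP in the gas phase, in free energy (harmonic, 1 M), above the separated molecules, and with the low modes treated that same way, a barrier of 28.0 kcal/mol at ωB97M-V/def2-TZVP//B3LYP-D3(BJ)/def2-SVP in the gas phase, in free energy (low modes after Grimme, 1 M), above the separated molecules.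

That leaves where the step leads. The path closes with a -50.3 kcal/mol reaction energy at B3LYP-D3(BJ)/def2-SVP in the gas phase, in electronic energy, between the minima at the two ends of the path. Its ends also show a -53.3 kcal/mol reaction energy at ωB97M-V/def2-TZVP//B3LYP-D3(BJ)/def2-SVP in the gas phase, in electronic energy, between the minima at the two ends of the path. The separated partners show a -57.3 kcal/mol reaction energy at ωB97M-V/def2-TZVP//B3LYP-D3(BJ)/def2-SVP in the gas phase, in electronic energy, between the separate, relaxed molecules of the two sides. The blind forecast of -46.0 kcal/mol for the reaction energy in electronic energy between the separate, relaxed molecules of the two sides at ωB97M-V/def2-TZVP//B3LYP-D3(BJ)/def2-SVP in the gas phase was 11.3 kcal/mol too high.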